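I read the drawing: `C[N+:8](=[CH2:9])[N-:5]C(=O)C(F)(F)F.COC[CH:2]=[CH2:7]>>COC[C@H:2]1[N:5](C(=O)C(F)(F)F)[N:8](C)[CH2:9][CH2:7]1`. I start at N8. It carries a methyl group and a positive charge, and a double bond ties it to the methylene carbon C9. Next to N8 stands N5, with a negative charge. N5 also carries the trifluoroacetyl group, so a carbonyl carbon sits right beside it, and the trifluoromethyl group sits on that carbon. Now the alkene. C2 carries one hydrogen and the methoxymethyl group, whose ether oxygen stands one carbon away from C2. C7 is the unsubstituted methylene end.

As drawn, from left to right, this step is a 1,3-dipolar cycloaddition of an azomethine imine to an alkene.

Now I pair the ends. In the product C9 is bonded to C7, and N5 is bonded to C2. So two bonds form: C9-C7 and N5-C2. C9-N8 drops to a single bond. C7-C2 drops to a single bond. I count the ring in the drawn product: five atoms, two of them nitrogen, and the two nitrogen atoms stay bonded to each other. That settles the drawing. What remains is what the path does.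

I fix my terms. What follows is electronic energy at B3LYP-D3(BJ)/def2-SVP in the gas phase, with each barrier counted from the complex of the two partners, wherever nothing else is named. The bond orders are of Wiberg's kind, in the IAO basis.

I watch C9 and C7 along with N5 and C2. At 25% of the stretch of the path in which the bonds change, the electronic energy at B3LYP-D3(BJ)/def2-SVP in the gas phase is 6.5 kcal/mol above the complex of the two partners, with C9-C7 at 2.33 Å (bond order 0.22), N5-C2 at 2.48 Å (0.13).

Where does the transition state lie? The transition state lies at 38% of the stretch of the path in which the bonds change. What do C9-C7 and N5-C2 look like there? At 38% of the stretch of the path in which the bonds change, the electronic energy at B3LYP-D3(BJ)/def2-SVP in the gas phase is 7.9 kcal/mol above the complex of the two partners, with C9-C7 at 2.11 Å (bond order 0.41), N5-C2 at 2.38 Å (0.23). Which of the two new bonds has come further at that point? At the transition state, C9-C7 is further along than N5-C2. And how far have the two come by then? At the transition state the two forming bonds stand, on average, at 31% of their change in bond order; under 40% counts as early and over 60% as late, so it is early; the per cent of the stretch measures something else, the place on the way.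

How high is the climb to it? The calculation finds a barrier of 7.9 kcal/mol at B3LYP-D3(BJ)/def2-SVP in the gas phase, in electronic energy, above the complex of the two partners. Beside it stands a barrier of 11.6 kcal/mol at ωB97M-V/def2-TZVP//B3LYP-D3(BJ)/def2-SVP in the gas phase, in electronic energy, above the complex of the two partners.

Do C9-C7 and N5-C2 change together, or one after the other? Along the path N5-C2 lags behind C9-C7. I want the mark for each new bond. C9-C7 has made half of its change by 43% of the stretch of the path in which the bonds change, and N5-C2 has made half of its change by 62% of that stretch. The path has a single stage.

I go on along the path and look again at N5-C2. At 73% of the stretch of the path in which the bonds change, the electronic energy at B3LYP-D3(BJ)/def2-SVP in the gas phase is 8.2 kcal/mol below the complex of the two partners, with C9-C7 at 1.59 Å (bond order 0.92), N5-C2 at 2.04 Å (0.60).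

From the point at 73% of that stretch the energy has 27.2 kcal/mol yet to fall to the minimum at the product end of the path. The whole step comes to a -35.4 kcal/mol reaction energy at B3LYP-D3(BJ)/def2-SVP in the gas phase, in electronic energy, between the minima at the two ends of the path.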